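`[CH2:9]=[O+:8][O-:1].COC(=O)[C:4]1=[CH:2]CCC1=O`

The bonds to be made are C9-C2 and O1-C4, in the reaction as drawn: `[CH2:9]=[O+:8][O-:1].COC(=O)[C:4]1=[CH:2]CCC1=O>>COC(=O)[C@:4]12C(=O)CC[C@H:2]1[CH2:9][O:8][O:1]2`. As drawn, from left to right, this step is a 1,3-dipolar cycloaddition of a carbonyl oxide to an alkene.

The partner that supplies three atoms is the carbonyl oxide `[CH2:9]=[O+:8][O-:1]`: a chain of C9, O8 and O1, with a methylene end at C9, a formal positive charge on the central O8 and a formal negative charge on the terminal O1. The other partner is `COC(=O)[C:4]1=[CH:2]CCC1=O`, a five-membered ring ketone with its ring double bond between C4 and C2. C4 carries the methyl ester group and is also bonded to the ketone carbon. C2 carries one hydrogen and is bonded to a ring methylene group.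

One new bond runs from the methylene carbon C9 to C2, the ring carbon with the hydrogen. The other runs from the terminal oxygen O1 to C4, the ring carbon with the ester group. No connection between atoms is lost in the drawing. C9-O8 drops to a single bond, and C2-C4 drops to a single bond. The oxygen-oxygen link stays in place, and the formal charges on O8 and O1 are absent from the product `COC(=O)[C@:4]12C(=O)CC[C@H:2]1[CH2:9][O:8][O:1]2`. There, C4 holds O1, C2, the ester carbon and the ketone carbon, and bears no hydrogen. C2 holds C9, C4, a ring methylene carbon and its hydrogen, while C9 is a methylene group between C2 and O8. Reading round from C4 through C2, C9, O8 and O1 gives a five-membered ring with two adjacent oxygens, and this ring shares the C2-C4 bond with the carbocycle. C4 and C2 are both stereocentres as drawn. The ester group and the ketone remain in the product.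

The transition state is s-cis: the non-reacting exocyclic carbonyl group on C4 has its oxygen on the same side of its bond to C4 as the double bond C2-C4. Where on the path from the complex of the two partners to the product does that saddle point lie, and where does it stand among the steps of its class?

At B3LYP-D3(BJ)/def2-SVP in the gas phase: electronic energies, counted from the complex of the two partners; a bond's progress is the share made of its change in Wiberg bond order between the path's two ends. The barrier comes to 1.2 kcal/mol, the reaction energy to -50.6 kcal/mol. The saddle point in numbers: C9-C2 2.37 Å (bond order 0.23) and O1-C4 2.41 Å (bond order 0.15). There the two forming bonds have come 16% of their way on the mean; in its class, 105 steps computed alike, the median is 21% and eight of ten lie between 18% and 28%: this step lies under the lower end of that span. These steps split at their median reaction energy, -52.4 kcal/mol: the more downhill half has its saddle points at a median of 20%, the other half at 25%: in this class the bonds have come less far at the saddle points of the more downhill steps; this step is of the less downhill half. Three classes computed alike, in the order of their median reaction energies, each with that median and with the median of how far the bonds have come at its saddle points: this step's own class, 105 steps: -52.4 kcal/mol, 21%; 82 steps of the kind a transfer of two hydrogens from an amine borane to an imine: -20.6 kcal/mol, 38%; 78 steps of the kind a selenoxide syn elimination: -6.5 kcal/mol, 46%. Within 7 points of the median of this step's class: there lie eight of ten or more of its steps, and so much a next step of the class has to allow for; less far the more downhill that next step is.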